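`CCOC(=O)/[C:4]([CH3:2])=[CH:1]/[C:5](C)=[O:8]`

The reactant carries an ester group and a methyl carbon, C2, on the same alkene carbon, C4. H2 is one of the three hydrogens on C2. C4 is double-bonded to C1, which bears one hydrogen and links C4 to C5. C5 is a carbonyl carbon: it holds O8 and a second methyl group. The step as drawn is `CCOC(=O)/[C:4]([CH3:2])=[CH:1]/[C:5](C)=[O:8]>>CCOC(=O)[C:4](=[CH2:2])/[CH:1]=[C:5](/C)[OH:8]`. As drawn, from left to right, this step is a [1,5] sigmatropic shift of hydrogen from a methyl group, cis to the carbonyl group, to the oxygen of an enone or enal, giving a dienol. H2-O8 forms and H2-C2 breaks. C2-C4 rises to a double bond and C4-C1 drops to a single bond. C1-C5 rises to a double bond and C5-O8 drops to a single bond.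

The forecaster reasoned, mistakenly, that the hydrogen to be moved was bound to an unactivated methyl carbon; that hydrogen is in fact allylic, at the γ position of the enone. The ester group on C4 was expected to ease its departure only slightly. The forecaster argued that a carbonyl double bond had to be surrendered for an enol single bond. The forecaster concluded that the shift would be slow and its barrier high. The forecaster expected the dienol to lie appreciably above the keto ester in energy. It reasoned that this would push the transition state toward the product side and make it late. The forecaster pictured one hydrogen handed from C2 to O8 through one cyclic array. It inferred that H2-C2 would break and H2-O8 would form in concert. A single smooth stage through one transition state was expected.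

The path itself is next. Unless something else is named, barriers are counted from the minimum at the reactant end of the path and given in electronic energy, in the gas phase, at B3LYP-D3(BJ)/def2-SVP. Charges are IAO charges and bond orders are Wiberg bond orders in the IAO basis. The blind forecast that the path would run in one stage holds: the path has a single stage.

Where does the transition state lie? The transition state lies at 41% of the stretch of the path in which the bonds change. The bonds to look at there are H2-O8 and H2-C2. 41% of the way along the stretch of the path in which the bonds change, the electronic energy at B3LYP-D3(BJ)/def2-SVP in the gas phase lies 28.9 kcal/mol above the minimum at the reactant end of the path; H2-O8 measures 1.25 Å (bond order 0.42), H2-C2 measures 1.39 Å (0.43). The blind forecast that the transition state would be late does not hold: early or late is judged here by the bond orders: on average the two forming and breaking bonds have come 52% of their way at the transition state (early under 40%, late over 60%), which makes it central; the place on the way, in per cent of the stretch, is a second measure.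

The climb to this point amounts to a 31.8 kcal/mol barrier in electronic energy above the minimum at the reactant end of the path at ωB97M-V/def2-TZVP//B3LYP-D3(BJ)/def2-SVP in the gas phase. Beside it stands a 28.9 kcal/mol barrier in electronic energy above the minimum at the reactant end of the path at B3LYP-D3(BJ)/def2-SVP in the gas phase. The blind forecast of 38.0 kcal/mol for the barrier in electronic energy above the minimum at the reactant end of the path at B3LYP-D3(BJ)/def2-SVP in the gas phase proved 9.1 kcal/mol too high.

In what sequence do H2-C2 and H2-O8 change? The blind forecast that the two bonds would change together along the path is left without a verdict here.

The next point again turns on H2-O8 and H2-C2. 76% of the way along the stretch of the path in which the bonds change, the electronic energy at B3LYP-D3(BJ)/def2-SVP in the gas phase lies 18.0 kcal/mol above the minimum at the reactant end of the path; H2-O8 measures 0.99 Å (bond order 0.74), H2-C2 measures 1.76 Å (0.10). From the point at 76% of that stretch the energy has 7.3 kcal/mol yet to fall to the minimum at the product end of the path. The calculation gives a reaction energy of 10.7 kcal/mol in electronic energy between the minima at the two ends of the path at B3LYP-D3(BJ)/def2-SVP in the gas phase.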